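`CS[C:6]1=[C:8](C)[C@:11]2(F)[C:2](=O)[O:5][C@H:3]1[CH:9]=[CH:10]2`

Two bridged lactones carry a methylthio group on C6 and a methyl group on C8, with a double bond between these two carbons. C11 stands next to C8 and C10, and it holds the one group that varies: a fluorine in the fluoro member, `CS[C:6]1=[C:8](C)[C@@:11]2(F)[CH:10]=[CH:9][C@@H:3]1[O:5][C:2]2=O`, and a trifluoromethyl group in the trifluoromethyl member, `CS[C:6]1=[C:8](C)[C@:11]2(C(F)(F)F)[CH:10]=[CH:9][C@H:3]1[O:5][C:2]2=O`. A bridge of C2 and O5 joins C11 to C3, and C2 also carries the carbonyl oxygen. The reaction, drawn for the fluoro member, is `CS[C:6]1=[C:8](C)[C@:11]2(F)[C:2](=O)[O:5][C@H:3]1[CH:9]=[CH:10]2>>O=[C:2]=[O:5].CS[c:6]1[cH:3][cH:9][cH:10][c:11](F)[c:8]1C`. Two bonds break, C11-C2 and C3-O5: carbon dioxide leaves and the remaining carbons become a benzene ring. The varied group sits on an atom that loses a bond.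

What would that group do to the barrier? The forecaster reasoned that a trifluoromethyl group would press harder on its neighbours at C11 than a fluorine. It reasoned that this compression would ease as C11-C2 lengthened and C11 flattened. The forecaster thought that fluorine would be most comfortable on a saturated carbon, and that moving it toward a planar ring carbon would nudge the fluoro barrier up. The forecaster concluded that the trifluoromethyl member would have the lower barrier, and it guessed a size for the gap.

The level is ωB97M-V/def2-TZVP//B3LYP-D3(BJ)/def2-SVP in the gas phase and the energies are given in electronic energy, unless something else is named; a barrier is counted from the reactant at its lowest located minimum. The blind forecast that the trifluoromethyl member would have the lower barrier does not hold: the barrier in electronic energy above the reactant at its lowest located minimum at ωB97M-V/def2-TZVP//B3LYP-D3(BJ)/def2-SVP in the gas phase for the trifluoromethyl member, 21.0 kcal/mol, is higher than that for the fluoro member, 19.5 kcal/mol. As to the size of the gap, the blind forecast of 2.0 kcal/mol for the gap by which the trifluoromethyl member would lie below the other, both barriers taken in electronic energy above the reactant at its lowest located minimum at ωB97M-V/def2-TZVP//B3LYP-D3(BJ)/def2-SVP in the gas phase, came out 3.5 kcal/mol too large. The barrier in electronic energy above the reactant at its lowest located minimum at ωB97M-V/def2-TZVP//B3LYP-D3(BJ)/def2-SVP in the gas phase of the fluoro member lies 1.5 kcal/mol below that of the trifluoromethyl member.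

What do the two transition states look like? The varied group stands on C11. The bond to ask about now is C11-C2, the one that C11 loses. C11-C2 at the transition state of the fluoro member, 1.76 Å, is shorter than that bond at the transition state of the trifluoromethyl member, 1.80 Å.

How far each breaking bond has come is the next question. By bond order is meant the Wiberg bond order in the IAO basis, at B3LYP-D3(BJ)/def2-SVP. The two members are about the same in the C3-O5 distance, the share of its change in bond order that C11-C2 has made and the share of its change in bond order that C3-O5 has made, all at the transition state. Within each member, which of the two bonds has gone further? C3-O5 is further along than C11-C2 at the transition state of the fluoro member, and C3-O5 is further along than C11-C2 at the transition state of the trifluoromethyl member.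

Where does the step end? Each member gives carbon dioxide, `O=C=O`, beside its arene: `CSc1cccc(F)c1C` from the fluoro lactone and `CSc1cccc(C(F)(F)F)c1C` from the trifluoromethyl lactone. For the energy of the whole step, the reaction energy in electronic energy between the separate, relaxed molecules of the two sides at ωB97M-V/def2-TZVP//B3LYP-D3(BJ)/def2-SVP in the gas phase for the fluoro member, -44.4 kcal/mol, is lower than that for the trifluoromethyl member, -43.0 kcal/mol.

What of the barriers at the level of the geometries themselves? The barrier in electronic energy above the reactant at its lowest located minimum at B3LYP-D3(BJ)/def2-SVP in the gas phase for the fluoro member, 14.7 kcal/mol, is lower than that for the trifluoromethyl member, 16.3 kcal/mol.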